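Start with what stays the same: on both sides of this step every bond, every ring and the stereocentre on the ring carbon bearing the oxygen link are untouched. Here is the molecule. `Fc1c(ncc(-c2sc3ncnc(c3c2)O[C@@H]2[CH2:6][N:2]([CH2:1]C2)[C:5](=[O:4])[CH2:7][CH3:3])c1)OC` The moving part is C5-N2, the axis joining the carbonyl carbon to the pyrrolidine nitrogen, and C5 also carries the ethyl group through C7. What happens here is a rotation around the bond from carbon to nitrogen in a tertiary amide. Now look at what sits on N2, the ring carbons C1 and C6. The side of O4 is held by C1 before the turn and by C6 after the turn. The neural network potential OrbMol v2 produced both energies and geometries.

The forecaster reasoned that the nitrogen's lone pair was shared with the carbonyl, which gave the axis partial double-bond character, and that rotation broke this overlap and accounted for most of the barrier. At the saddle point the forecaster pictured the ring plane roughly perpendicular to the amide plane, with N2 clearly pyramidal, its lone pair pointing roughly away from O4, and the axis stretched to a single-bond value. The forecaster judged the ring nitrogen a good donor with C1 and C6 tied back, which pushed the barrier slightly above that of an open dimethyl amide, while the crowding from the ethyl group in the planar form, relieved on twisting, pulled it slightly down. The aryloxy group, a bond further out from C6, seemed to weaken the donation only slightly, and the aromatic part looked too distant to matter much. With nothing around the gas-phase molecule to favour the polar planar form, the forecaster settled on a moderate barrier and rotamers nearly equal in energy.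

The potential approximates ωB97M-V with def2-TZVPD. What does the axis do over the turn? C5-N2 goes from 1.36 Å before the turn to 1.45 Å in the transition state and to 1.36 Å after the turn. For the axis at the transition state the guess, 1.45 Å, equals what was computed. Follow the torsions next. The torsion angle O4-C5-N2-C1 is about -5° before the turn, 58° in the transition structure and about 175° after the turn. Before the turn the torsion O4-C5-N2-C6 is about -170°, at the transition state -58°, after the turn about 5°. At the saddle point C1 and C6 straddle the carbonyl plane and lean toward O4. And N2 itself? The total of the bond angles around N2 moves from 359° through about 330° at the transition state to 359°. C5-O4 comes to 1.20 Å in the transition state, against 1.22 Å before the turn and 1.22 Å after the turn. What about the ethyl group? At the transition state the torsion angle C3-C7-C5-O4 comes to 0°; it is about 85° before the turn and about -85° after the turn. A turn about C7-C5 comes with the motion. The scale is gas-phase electronic energy, from the starting form. The turn costs a climb of 18.0 kcal/mol to the saddle point. The path was traced from one starting conformer. The forecast of 17.0 kcal/mol for the barrier ended up 1.0 kcal/mol too low. The end minus the start is 0.9 kcal/mol, too little to call one the lower. Only one of the two ways over the top was calculated.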